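`c12CN(CCc1nc(C(N[C@H]1[CH2:5][N:1]([CH2:2]C[C@@H]1NC(=O)c1[nH]c3ccc(Cl)cc3c1)[C:3](=[O:6])[CH2:4]O)=O)s2)C`

The part that moves on our board is the bond C3-N1, which joins a hydroxyacetyl group to the nitrogen of a piperidine ring. Here is the whole molecule: `c12CN(CCc1nc(C(N[C@H]1[CH2:5][N:1]([CH2:2]C[C@@H]1NC(=O)c1[nH]c3ccc(Cl)cc3c1)[C:3](=[O:6])[CH2:4]O)=O)s2)C`

The motion is a turn around the bond from carbon to nitrogen in a tertiary amide. We read N1 as carrying three carbons: C2 and C5 in the ring and C3 outside it. C3 holds O6 by a double bond and also holds C4, which bears a hydroxyl group. C5 stands beside a ring carbon that carries an amide group, and the chloroindole and the fused thiazole hang from the two amide groups on the far side of the ring. In the starting form C5 stands on the side of O6, and in the final form C2 does. The neural network potential OrbMol v2 gave both geometries and energies.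

The forecaster, given the drawing, the kind of step and a note on the starting form, and no number, reasoned that a quarter turn about the axis broke the overlap between the nitrogen lone pair and the carbonyl, leaving the nitrogen to pyramidalise and the bond to stretch toward a true single bond. The forecaster took a simple dialkyl amide in the gas phase as the model for the barrier. It judged that the electron-withdrawing hydroxyl on C4 made the carbonyl slightly more demanding of the lone pair, which pushed the barrier up a little. It also weighed a weak hydrogen bond from that hydroxyl to O6, lost or weakened on twisting, though perhaps partly recovered at the saddle by pointing toward the nitrogen lone pair. It considered C2 and C5 nearly equivalent sterically, even with C5 next to the amide-bearing ring carbon, and therefore placed the two rotamers close in energy. Hydrogen bonds from the neighbouring amide hydrogens to O6 could stabilise the start, it reasoned, and add a little to the barrier when the twist disrupted them. On those grounds it committed to one figure for the barrier and one length for the axis at the saddle.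

Now we put the calculated path on the board. What happens to the axis on the way up? C3-N1 comes to 1.43 Å at the top of the barrier, against 1.35 Å in the starting form and 1.35 Å in the final form. The forecast of 1.45 Å for the axis at the transition state lay 0.02 Å too long. How far does the turn carry the groups on N1? The dihedral angle O6-C3-N1-C5 reads 67° at the top of the barrier, against about 0° in the starting form and about 180° in the final form. The dihedral angle O6-C3-N1-C2 reads -64° at the top of the barrier, against about 180° in the starting form and about 0° in the final form. At the top of the barrier both groups on N1 lean toward O6, one on each face of the carbonyl plane. What becomes of the geometry at the nitrogen? In the starting form the sum of the three bond angles at N1 is 360°, at the top of the barrier about 340°, in the final form 360°. Does the motion reach beyond the axis? C3-O6 passes from 1.22 Å in the starting form to 1.21 Å at the top of the barrier and to 1.22 Å in the final form. C3-C4 passes from 1.53 Å through 1.50 Å at the top of the barrier to 1.52 Å. OrbMol v2 was fitted to ωB97M-V in def2-TZVPD. What does the climb cost? The zero is the first minimum, with gas-phase electronic energy. We write down a barrier of 18.2 kcal/mol. The path was followed from one starting conformer. The guess of 17.0 kcal/mol for the barrier was 1.2 kcal/mol too low. Where do the two ends stand against each other? End minus start comes to 0.1 kcal/mol, and the two count as level. One last note goes on the board. Only one of the two ways over the top was followed.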